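Looking at `CNC(=O)[C@H]1C[C@@:6]2(C)[N:9]=[CH:8][C@@H:5]1[N:2]=[N:4]2>>CNC(=O)[C@H]1C[C:6](C)=[N:9][CH:8]=[CH:5]1.[N:2]#[N:4]`, which bonds have to be made and broken, and how high is the barrier to doing it?

Start with C6-N4 and N2-C5: these two bonds have to break, and they are the only links that tie N2 and N4 to the rest of the molecule. As drawn, from left to right, this step is a retro-Diels-Alder loss of dinitrogen from the bicyclic adduct of an azine and an alkene.

Let us read the reactant as drawn. It has two bridgehead carbons, C5 and C6, joined by three bridges of two atoms each. One bridge is the azo unit, with N2 doubly bonded to N4, N2 attached to C5 and N4 attached to C6. The second is the imine unit, with N9 doubly bonded to C8, N9 attached to C6 and C8 attached to C5. The third holds carbons alone: a ring methylene on C6, and next to it a ring carbon on C5 that bears one hydrogen and the methylamide group. C6 also carries a methyl group, while C5 and C8 carry one hydrogen each.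

Now take the ring made of the first two bridges: C5, N2, N4, C6, N9 and C8. All six of its bonds change. Besides the two that break, N4-N2 rises to a triple bond, C6-N9 rises to a double bond, C5-C8 rises to a double bond, and C8-N9 drops to a single bond. No bond forms between atoms that were apart in the reactant.

What is new in `CNC(=O)[C@@H]1[CH:5]=[CH:8][N:9]=[C:6](C)C1` is a single six-membered ring, which keeps the carbon bridge and holds double bonds at C6-N9 and C5-C8, linked through N9 and C8. C6 now bears its methyl group, the ring methylene and N9; C5 bears its hydrogen, C8 and the amide-bearing carbon. Neither C5 nor C6 remains a stereocentre, while the amide-bearing carbon does. The two nitrogens stand apart as `N#N`.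

Counted from the reactant at its lowest located minimum; in this class one molecule passes through the saddle point; all at B3LYP-D3(BJ)/def2-SVP, geometries and harmonic frequencies too, as an ideal gas at 298.15 K and 1 atm. The Gibbs free energy of activation is the electronic barrier plus the changes in zero-point energy and thermal enthalpy, plus the entropy term, which is minus the temperature times the change in entropy. 7.0 kcal/mol in electronic energy, 5.0 kcal/mol in free energy: a correction of -2.0 kcal/mol. One molecule keeps its translation and nearly all its rotation: the entropy term alone comes to -0.4 kcal/mol. Over 214 counted reactions of the class: a median of -2.2 kcal/mol, -2.4 kcal/mol to -1.9 kcal/mol for four in five; here it lies inside that range. For a further reaction of the class: its electronic barrier less 2.2 kcal/mol, margin 0.3 kcal/mol: enough in at least four of five counted reactions. 7.0 kcal/mol less 2.2 kcal/mol leaves 4.8 kcal/mol; computed: 5.0 kcal/mol; the gap, 0.2 kcal/mol, lies inside the margin.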